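Which bonds have to be made and broken in `COC[c:4]1[n:6][s:3][c:5](=O)[o:9]1>>COC[C:4]#[N+:6][S-:3].O=[C:5]=[O:9]`, and what do the two sides look like?

The step drawn here, read from left to right, is a loss of carbon dioxide from a 1,3,4-oxathiazol-2-one to a nitrile sulfide.

The two bonds to be broken are C4-O9 and S3-C5, and the drawing shows no bond forming between atoms that were apart. The reactant `COC[c:4]1[n:6][s:3][c:5](=O)[o:9]1` is a five-membered ring with no formal charge. In it O9 bridges C4 and C5, and S3 bridges C5 and N6. C4 bears a methoxymethyl group, and C5 bears an exocyclic carbonyl oxygen. The product side holds two molecules. One is the open chain `COC[C:4]#[N+:6][S-:3]`, where C4-N6 is drawn as a triple bond, with a formal positive charge on N6 and a formal negative charge on S3. S3, bonded to two ring atoms in the reactant, is the terminal atom of this chain. The other molecule is `O=[C:5]=[O:9]`, made up of C5, O9 and the former carbonyl oxygen, and there C5-O9 rises to a double bond.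

A single level serves throughout, B3LYP-D3(BJ)/def2-SVP in the gas phase, for geometries and harmonic frequencies too; for both reaction energies the reactant side's energy is taken off the product side's: a difference between the separate, relaxed molecules of the two sides; in this class one molecule becomes two; free energies are for ideal gases at 298.15 K, each species at 1 atm. The correction of this step is -13.8 kcal/mol: its reaction energy is 15.1 kcal/mol in electronic energy and 1.3 kcal/mol in free energy. The entropy term alone comes to -12.5 kcal/mol: two molecules move and turn freely where one did, and what was vibration is now free motion; the remaining -1.3 kcal/mol of the correction comes from zero-point energy and thermal enthalpy. Leaving the class aside and counting all 8,144 computed steps in which one molecule becomes two, none larger than 24 non-hydrogen atoms, the corrections centre on a median of -15.1 kcal/mol, with four in five between -17.1 kcal/mol and -13.3 kcal/mol; a step of an unknown class can go by this: take 15.1 kcal/mol off its electronic reaction energy, give or take 2.0 kcal/mol. The margin is too narrow for some kinds of splitting, though, which take off about 18 kcal/mol. In this one class 261 steps are counted: median correction -14.0 kcal/mol, four fifths of them between -14.4 kcal/mol and -13.8 kcal/mol; this step lies at the upper end of that range. The class's rule gives a further step's reaction energy in free energy as its electronic reaction energy less 14.0 kcal/mol, give or take 0.4 kcal/mol, that range's farthest reach from its median; a margin here is on the correction alone, not on the reaction energy's own accuracy. Here the rule by the count of molecules yields 0.0 kcal/mol and the calculation 1.3 kcal/mol: a gap of 1.3 kcal/mol, inside that rule's margin of 2.0 kcal/mol. With the class's median instead, 15.1 kcal/mol less 14.0 kcal/mol makes 1.1 kcal/mol, 0.2 kcal/mol away from the computed 1.3 kcal/mol, inside the class's margin of 0.4 kcal/mol; of the two the class's rule lands nearer.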